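What the forecaster could see was the drawn structures, the bonds that change, the level and the medium; what it could not see was any number of the calculation. The step as drawn is `C[N+:5](=[CH2:3])[N-:8]C(=O)C(F)(F)F.CC(=O)[C:4](C)=[CH2:6]>>CC(=O)[C@:4]1(C)[N:8](C(=O)C(F)(F)F)[N:5](C)[CH2:3][CH2:6]1`. The step drawn here, read from left to right, is a 1,3-dipolar cycloaddition of an azomethine imine to an alkene. Partner A is `[CH2:3]=[N+:5](C)[N-:8]C(=O)C(F)(F)F`, which bears C3, N5 and N8, and partner B is `[CH2:6]=[C:4](C)C(C)=O`, which bears C4 and C6.

In partner A, N5 carries a methyl group and a formal positive charge, a double bond to the methylene carbon C3 and a single bond to N8. N8 carries the formal negative charge and the trifluoroacetyl group. In partner B, C6 is the unsubstituted end of a double bond to C4, and C4 carries a methyl group and an acetyl group. C3-C6 and N8-C4 form, while C3-N5 and C6-C4 each drop to a single bond. The product holds a five-membered ring.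

What should each end of the two partners do? The forecaster reasoned that the trifluoroacetyl group on N8 would drain electron density from the nitrogen end and leave the carbon end poor. The forecaster reasoned that the acetyl group would pull density toward C4, and mistook C6 for the nucleophilic end of the alkene, though as the β carbon of an enone it is the electrophilic end. On that premise, the forecaster expected the pairing of these two ends to make C3-C6 the more advanced bond at the saddle point. The forecaster judged the acyl-stabilised N8 a weak nucleophile. The methyl and acetyl groups on C4 should hold that end back as well, so that N8-C4 would stay much longer at the saddle point.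

How hard should the step be, and what should its saddle point look like? The forecaster reasoned that forming a quaternary centre at C4 would add to the barrier. The forecaster argued that bringing two molecules together would add a further penalty in free energy. It guessed one figure for that barrier and one length for each forming bond. The forecaster concluded that the transition state should be early, with one bond formed and the other hardly begun.

How high is the barrier? The setting, unless another is named: free energy (harmonic, 1 M), ωB97X-D/def2-TZVP//B3LYP-D3(BJ)/def2-SVP, the gas phase, with a barrier measured from the separated molecules. In the calculation the climb comes to a barrier of 24.0 kcal/mol above the separated molecules, in free energy (harmonic, 1 M) at ωB97X-D/def2-TZVP//B3LYP-D3(BJ)/def2-SVP in the gas phase. The blind forecast of 24.0 kcal/mol for the barrier in free energy (harmonic, 1 M) above the separated molecules at ωB97X-D/def2-TZVP//B3LYP-D3(BJ)/def2-SVP in the gas phase is exactly the calculated value and counts as a hit.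

What lies between the two ends of the path? The path has a single stage. For the whole step there is a reaction energy of -23.5 kcal/mol between the separate, relaxed molecules of the two sides, in free energy (harmonic, 1 M) at ωB97X-D/def2-TZVP//B3LYP-D3(BJ)/def2-SVP in the gas phase.

Which pair of frontier orbitals stands closer in energy? Partner A has the HOMO of partner A at -6.7 eV at B3LYP-D3(BJ)/def2-SVP and the LUMO of partner A at -2.2 eV at B3LYP-D3(BJ)/def2-SVP. Partner B has the HOMO of partner B at -6.8 eV at B3LYP-D3(BJ)/def2-SVP and the LUMO of partner B at -1.5 eV at B3LYP-D3(BJ)/def2-SVP. The gap from the HOMO of partner B to the LUMO of partner A at B3LYP-D3(BJ)/def2-SVP, 4.7 eV, is smaller than the gap from the HOMO of partner A to the LUMO of partner B at B3LYP-D3(BJ)/def2-SVP, 5.2 eV.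

How far apart are the reacting atoms at the saddle point? The optimised structure has a C3-C6 distance of 2.16 Å at the transition state. The forecast of 2.12 Å for C3-C6 is 0.04 Å shorter than the calculated value and counts as a hit. On the nitrogen side it has an N8-C4 distance of 2.49 Å. The forecast of 2.62 Å for N8-C4 is 0.13 Å longer than the calculated value and counts as a hit. The finished ring has a C3-C6 distance of 1.54 Å at the product end of the path and an N8-C4 distance of 1.51 Å.

How far have the bonds come at that point? Charges are IAO charges and bond orders are Wiberg bond orders in the IAO basis, at B3LYP-D3(BJ)/def2-SVP. The forming bonds appear as C3-C6 with a bond order of 0.37 at the transition state and N8-C4 with a bond order of 0.16. The two bonds drawn double in the reactants appear as C3-N5 with a bond order of 1.41 and C6-C4 with a bond order of 1.54. C3-C6 stands at 35% of its change in bond order, and N8-C4 stands at 17% of its change in bond order. The two forming bonds have made 26% of their change in bond order on average. The blind forecast that the transition state would be early holds: the saddle point is early.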